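`[CH2:1]=[CH:4]COc1c(C)ccc([c:3]1)/C=C/C(=O)Nc1cc(ccc1)Cl`

The bonds you need to watch are C4-C3, which forms, and C1-C4, the double bond of the allyl group, in this step: `[CH2:1]=[CH:4]COc1c(C)ccc([c:3]1)/C=C/C(=O)Nc1cc(ccc1)Cl>>c1(cccc(c1)Cl)NC(=O)/C=C/c1ccc(C)c2OC[C@@H:4]([c:3]21)[CH2:1]`. What happens here is a closure of a five-membered ring by an aryl radical on an allyl group. Nothing on the drawing breaks outright, but C1-C4 drops to a single bond in the product, where the unpaired electron is drawn on C1.

What sits around the reacting atoms? C3 is the ring carbon with the open valence. One of its neighbours carries the oxygen, and the other carries the alkenyl chain with the amide group. A methyl group stands on the ring carbon next to the one with the oxygen. From the oxygen, a methylene carbon links to C4, and C1 is the terminal methylene. Now count round the new ring in the product: five atoms, the oxygen among them.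

So you have two questions about the transition state. How close are C4 and C3 there, and how has C1-C4 changed? The transition state has C4-C3 at 2.32 Å at the saddle point and a C1-C4 distance of 1.34 Å at the transition state. Set that beside the reactant, which has C1-C4 of length 1.32 Å at the reactant end. The product has a C4-C3 separation of 1.53 Å at the end of the path and a C1-C4 distance of 1.49 Å at the product end of the path.

Now, how large is the barrier? For the energies, the scale is gas-phase electronic energy, from the reactant-side minimum. A neural network potential named OrbMol v2 yielded both energies and geometries. The ring closure has a 3.9 kcal/mol barrier. And where does the step finish? The calculation places it at a reaction energy of -32.1 kcal/mol, between the path's two minima. The barrier comes from a single initial conformer. The potential was trained to match ωB97M-V with def2-TZVPD.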